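The forecaster could see the drawn structures, the bonds that change, and the level and medium asked about. It could see no energy, no length and no bond order from the calculation. The reactant is `C[C@@H](O)[C@H](N)C=O`, and it splits into `C/C=C\N` and `O=CO`. With labels on the reacting atoms the step is `C[C@@H:6]([OH:1])[C@H:7](N)[CH:9]=O>>C/[CH:6]=[CH:7]\N.O=[CH:9][OH:1]`.

What has to happen can be read off these drawings. The hydroxyl oxygen O1 sits on C6, the amino group sits on C7, and the aldehyde carbon C9 hangs on C7. C9-O1 forms. C7-C9 breaks. C6-O1 breaks. The atoms O1, C6, C7 and C9 make up the ring of four atoms at the transition state.

How would the transition state look to somebody with the structures alone? The forecaster reasoned that the aldehyde carbon would accept the approaching oxygen readily, so that the new bond to O1 should already be clearly developing at the saddle point while still being long. The forecaster thought that the bond from C7 to C9 had no special weakness and would have to be stretched a good way beyond its resting length before the formyl fragment could leave. It reasoned that bond making and bond breaking should be alike in progress, so that the geometry would lie midway between the closed chain and the separated fragments. The position was therefore guessed to be central.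

And how costly would the step be? The forecaster argued that four atoms in a cycle would overlap poorly, because the oxygen would have to swing across a short span while two single bonds reorganise at once. It thought that the methyl group on C6 and, above all, the amino group on C7 would feed electron density toward the forming double bond and should temper that cost.

Now to the optimised structures, beginning with the new bond. At the saddle point the calculation finds a C9-O1 distance of 1.59 Å at the transition state, on the way to a C9-O1 distance of 1.35 Å at the product end of the path. On that distance: the blind forecast of 1.85 Å for C9-O1 at the transition state was 0.26 Å too long.

The next question is the bond between the two carbon atoms that part. It starts from a C7-C9 distance of 1.52 Å at the reactant end of the path, and the saddle point has a C7-C9 distance of 1.80 Å at the transition state. The forecast of 2.05 Å for C7-C9 was 0.25 Å too long.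

The third bond of the ring is C6-O1. The optimised geometries show a C6-O1 distance of 1.41 Å at the reactant end of the path and a C6-O1 distance of 1.98 Å at the transition state.

How far have the bonds come in terms of bond order? A word on definitions comes in here: charges are IAO charges and bond orders are Wiberg bond orders in the IAO basis, at B3LYP-D3(BJ)/def2-SVP. By that count, C9-O1 has covered 60% of the way to its product bond order at the transition state, and C7-C9 has covered 41% of the way to its product bond order. For the oxygen's old bond, C6-O1 has covered 65% of the way to its product bond order. Over the ring, the three forming and breaking bonds have made 55% of their change in bond order on average. As to where the saddle point lies along the way, the blind forecast that the transition state would be central holds: this is a central transition state.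

What moves in the mode that carries the molecule over the top? The saddle point has a single imaginary frequency of 687i cm-1. Within it, of the stretching of the three forming and breaking bonds in the imaginary mode, C9-O1 makes up 24%, and of the stretching of the three forming and breaking bonds in the imaginary mode, C7-C9 makes up 38%. As for the whole course, the path runs in one stage.

What remains is the height of the climb. The convention for energies is this: unless something else is named, an energy here is an electronic energy at ωB97M-V/def2-TZVP on geometries from B3LYP-D3(BJ)/def2-SVP in the gas phase, and a barrier is counted from the minimum at the reactant end of the path. From end to end the step comes with a reaction energy of -3.0 kcal/mol in electronic energy between the minima at the two ends of the path at ωB97M-V/def2-TZVP//B3LYP-D3(BJ)/def2-SVP in the gas phase. The saddle point stands at a barrier of 60.1 kcal/mol in electronic energy above the minimum at the reactant end of the path at ωB97M-V/def2-TZVP//B3LYP-D3(BJ)/def2-SVP in the gas phase. Against this number, the blind forecast of 48.0 kcal/mol for the barrier in electronic energy above the minimum at the reactant end of the path at ωB97M-V/def2-TZVP//B3LYP-D3(BJ)/def2-SVP in the gas phase was 12.1 kcal/mol too low.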